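How far along its path does the saddle point lie when this ketene and this aldehyde combine, and does that place go with the rest of its class?

Start with the bonds to be made and broken, which the labelled reaction lays out: `CC(C)[C:9](C)=[C:3]=O.C1CC1[CH:4]=[O:2]>>CC(C)[C@@:9]1(C)[C:3](=O)[O:2][C@H:4]1C1CC1`. The step drawn here, read from left to right, is a [2+2] cycloaddition of a ketene with a carbonyl compound to a beta-lactone. Two bonds form, C9-C4 and C3-O2. No bond has to break outright. C9-C3 drops to a single bond, and C4-O2 drops to a single bond, and each of these two is a double bond in its reactant.

Now take the partners one at a time. The ketene `C[C:9](=[C:3]=O)C(C)C` has C3 as its central carbon, with one double bond to C9 and another to its own oxygen. That oxygen stays on C3 through the step and ends as the carbonyl oxygen of the product. C9 is the other end of the ketene unit. It carries a methyl group and an isopropyl group, and it bears no hydrogen.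

The aldehyde `[O:2]=[CH:4]C1CC1` has C4 as its carbonyl carbon and O2 as its carbonyl oxygen. C4 bears one hydrogen and a cyclopropyl group, so a three-membered ring stands directly next to a reacting atom. O2 has no other neighbour. The cyclopropyl group keeps its ring in the product as drawn.

The pairing runs crosswise: the ketene carbon C9 goes to the aldehyde carbon C4, and the central ketene carbon C3 goes to the aldehyde oxygen O2. Each partner gives two atoms to the new ring of the product `CC(C)[C@@:9]1(C)[C:3](=O)[O:2][C@H:4]1C1CC1`. Walk around that ring from C9 to C3, on to O2, on to C4 and back to C9, and you count four atoms. C3 starts with two neighbours and ends with three, as the carbonyl carbon of a cyclic ester. C9 goes from three neighbours to four: the methyl group, the isopropyl group, C3 and C4. C4 also goes from three neighbours to four: its hydrogen, the cyclopropyl group, O2 and C9. Both C9 and C4 are drawn as stereocentres.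

The calculation traced a path from the saddle point to both ends, and the thing to ask is how far C9-C4 and C3-O2 have come at that point.

Counted from the complex of the two partners, the energies are electronic, at B3LYP-D3(BJ)/def2-SVP in the gas phase; how far a bond has come is measured by the share made of its change in Wiberg bond order from end to end of the path. The barrier comes to 28.5 kcal/mol, the reaction energy to -24.7 kcal/mol. The saddle point has C9-C4 at 2.57 Å (bond order 0.26) and C3-O2 at 1.61 Å (bond order 0.61). There the two forming bonds have come 42% of their way on the mean; in its class, 342 steps computed alike, the median is 34% and eight of ten lie between 29% and 41%: this step lies at the upper edge of that span, within a point of its end. These steps split at their median reaction energy, -30.7 kcal/mol: the more downhill half has its saddle points at a median of 32%, the other half at 36%: 4 points apart, the more downhill half the less far along, but step by step the tie is weak (a correlation of +0.33 between reaction energy and progress; under +0.50): in this class the two halves do not part clearly; this step is of the less downhill half. Its class beside two others computed alike, in the order of their median reaction energies; each gives that median and the median of how far the bonds have come at the saddle points: 273 steps of the kind a 1,3-dipolar cycloaddition of a nitrile imine to an alkene: -56.0 kcal/mol, 23%; this step's own class, 342 steps: -30.7 kcal/mol, 34%; 408 steps of the kind a cheletropic loss of sulfur dioxide from a 3-sulfolene to a diene: +1.1 kcal/mol, 54%. Eight of ten or more of the steps of this step's class keep within 7 points of its median; allow for as much on a next step of the class. At the more reliable ωB97M-V/def2-TZVP the median reaction energy for the cheletropic loss of sulfur dioxide from a 3-sulfolene to a diene would be about +14 kcal/mol in place of +1.1 kcal/mol.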